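`CC(C)(C)/[CH:6]=[N+:5](/C)[O-:2].CC(=O)[C:3]#[CH:7]`

Student: How high is the barrier of this cycloaddition, and how does the number depend on the level at which it is evaluated?

Tutor: Start with the ring of five reacting atoms at the saddle point: O2, N5, C6, C3 and C7. Three of them come from `CC(C)(C)/[CH:6]=[N+:5](/C)[O-:2]`, where O2 carries the negative formal charge, N5 the positive one, and C6 bears the tert-butyl group. The other two, C3 and C7, are the alkyne carbons of `CC(=O)[C:3]#[CH:7]`; C3 bears the acetyl group and C7 a hydrogen. Read the product `CC(=O)[C:3]1=[CH:7][O:2][N:5](C)[C@H:6]1C(C)(C)C` against these two molecules. C6-C3 forms and O2-C7 forms, so a ring closes. C6-N5 drops to a single bond, and C3-C7, a triple bond in the alkyne, is drawn as a double bond in the product. The formal charges on N5 and O2 are gone.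

The drawing says which bonds change, but nothing about the energy. What does it cost to bring the two molecules to the saddle point? What does the ring closure give back? And how does each answer depend on the level chosen? A convention comes before any number: energies are given in electronic energy at B3LYP-D3(BJ)/def2-SVP in the gas phase, unless something else is named, and a barrier is counted from the separated molecules. The saddle point and the minima on both sides were optimised at that level, and every other level is a single point on those structures.

At the geometry's own level the calculation finds a barrier in electronic energy above the separated molecules at B3LYP-D3(BJ)/def2-SVP in the gas phase that comes to 4.4 kcal/mol. For the whole step it yields a reaction energy of -58.5 kcal/mol in electronic energy between the separate, relaxed molecules of the two sides at B3LYP-D3(BJ)/def2-SVP in the gas phase.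

Now keep the name before the slash and change the basis set. The saddle point then has a barrier in electronic energy above the separated molecules at B3LYP-D3(BJ)/def2-TZVP//B3LYP-D3(BJ)/def2-SVP in the gas phase that comes to 9.7 kcal/mol. Against the starting value, going from B3LYP-D3(BJ)/def2-SVP to B3LYP-D3(BJ)/def2-TZVP//B3LYP-D3(BJ)/def2-SVP, in electronic energy in the gas phase, raises the barrier, counted from the separated molecules, by 5.3 kcal/mol. The product side comes with a reaction energy of -50.5 kcal/mol in electronic energy between the separate, relaxed molecules of the two sides at B3LYP-D3(BJ)/def2-TZVP//B3LYP-D3(BJ)/def2-SVP in the gas phase.

The remaining level gives the step a reaction energy of -56.0 kcal/mol in electronic energy between the separate, relaxed molecules of the two sides at M06-2X/def2-TZVP//B3LYP-D3(BJ)/def2-SVP in the gas phase. For the saddle point it returns a barrier in electronic energy above the separated molecules at M06-2X/def2-TZVP//B3LYP-D3(BJ)/def2-SVP in the gas phase that comes to 10.6 kcal/mol. Set beside the geometry's own level, going from B3LYP-D3(BJ)/def2-SVP to M06-2X/def2-TZVP//B3LYP-D3(BJ)/def2-SVP, in electronic energy in the gas phase, raises the barrier, counted from the separated molecules, by 6.2 kcal/mol.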